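The forecaster thought first of a shift of the methylamino nitrogen from one carbon to another. I keep that thought beside the drawing and read the drawing myself.

The reactant is `C[NH:8][C:1](=O)[N:3]=[CH2:4]`. The product is `C[NH:8][CH2:4][N:3]=[C:1]=O`. I list what differs between the two pictures. C4-N8 forms. N8-C1 breaks. C4-N3 is drawn double in the reactant and drops to a single bond in the product. N3-C1 is drawn single in the reactant and rises to a double bond in the product. The four reacting atoms are N8, C1, N3 and C4, so they make a ring of four atoms at the saddle point. One molecule on each side. Nothing is added and nothing leaves.

Now the forecaster's reasoning on the barrier. It reasoned that a four-centre shift should be costly, because the ring would force poor overlap. It thought that C1 would have to take a bent, partly cumulated shape. The forecaster argued that the lone pair on N8 would help a little by reaching for C4. It held that the carbonyl oxygen could take up extra charge as N8 lets go of C1. The forecaster concluded that the barrier should lie above that of an ordinary addition and below that of a homolytic cleavage.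

Next its reasoning on the look of the transition state. The forecaster judged that the two sides should lie near each other in energy, since it thought that one kind of bonding would be traded for another of like worth. It pictured a symmetric bridged ring. The forecaster inferred that the transition state should be central, and it expected both bonds to N8 to be stretched there.

I turn to the geometry. At the saddle point the calculation gives 1.96 Å for C4-N8 and 1.56 Å for N8-C1 at the transition state. The forecaster's picture of a symmetric ring does not hold: N8 stands much closer to C1 than to C4.

Lengths alone tell me only where the atoms stand. I want bond orders as well, and I fix their meaning: charges are IAO charges and bond orders are Wiberg bond orders in the IAO basis, at B3LYP-D3(BJ)/def2-SVP on the data set's geometries. The calculation gives a bond order of 0.52 for C4-N8 at the transition state and a bond order of 0.81 for N8-C1. For the two ring bonds that keep their partners it gives a bond order of 1.38 for C4-N3 and a bond order of 1.33 for N3-C1. On how far each bond to N8 has come: C4-N8 has made 50% of its change in bond order, and N8-C1 has made 31% of its change in bond order. As one figure for the pair, the two forming and breaking bonds have made 41% of their change in bond order on average.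

Now the energies. I fix the convention: unless something else is named, an energy here is an electronic energy at B3LYP-D3/TZVP in the gas phase, and a barrier is counted from the reactant as the data set optimised it on its own. The energies are the RGD1 data set's own, at B3LYP-D3/TZVP; the set assigned the saddle point to this reaction with a trained classifier and reports no path followed from it at a DFT level; bond orders and charges are ours, at B3LYP-D3(BJ)/def2-SVP on the data set's geometries. For the forward direction the calculation gives a barrier of 48.6 kcal/mol in electronic energy at B3LYP-D3/TZVP in the gas phase (above the reactant as the data set optimised it on its own). For the two sides set against each other it gives a reaction energy of 1.0 kcal/mol in electronic energy at B3LYP-D3/TZVP in the gas phase (between the molecules of the two sides, each as the data set optimised it on its own). For the way back it gives a reverse barrier of 47.6 kcal/mol in electronic energy at B3LYP-D3/TZVP in the gas phase (above the product as the data set optimised it on its own).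

I go through the guesses one at a time. On the height: the blind forecast of 38.0 kcal/mol for the barrier in electronic energy at B3LYP-D3/TZVP in the gas phase (above the reactant as the data set optimised it on its own) came out 10.6 kcal/mol too low. On the forming bond: the blind forecast of 1.95 Å for C4-N8 at the transition state came out 0.01 Å too short, which counts as a hit. On the breaking bond: the forecast of 1.85 Å for N8-C1 came out 0.29 Å too long. On the position: the blind forecast that the transition state would be central holds: this is a central transition state.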